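Let us start with what stands on the board. The reactant is `C1CC([C:4]([O:5][CH2:1][CH:6]=[CH2:7])=[CH2:3])C1`. C4 carries three things: the cyclobutyl ring, the terminal methylene C3 through a double bond, and the oxygen O5. On the other side of O5 hangs an allyl group, with C1 as the methylene on oxygen, then C6, then the terminal methylene C7. The product is `C1CC([C:4](=[O:5])[CH2:3][CH2:7][CH:6]=[CH2:1])C1`, a ketone that still has the cyclobutyl ring on C4 and now has a butenyl chain on the other side of the carbonyl group.

We read the changes off the two drawings. C3-C7 forms. O5-C1 breaks. C4-O5 rises to a double bond, and C1-C6 rises to a double bond as well. C3-C4 drops to a single bond, and C6-C7 drops to a single bond. The reacting atoms make a ring of six at the transition state, and on this path its shape is a boat.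

What would one say from the drawings alone? The forecaster reasoned that a carbonyl group replacing an alkene should release much energy, so the transition state would be early. It reasoned that stretching the weak ether bond should cost little, while the two alkene ends would need a closer approach, so it expected O5-C1 to change before C3-C7. The forecaster thought that the cyclobutyl group would not take part and would shift the barrier only slightly. It expected the boat to cost more than the chair would, and it guessed its barrier with that extra cost in mind. The forecaster pictured a single stage with no intermediate.

Now we walk the path, and we need our conventions. For everything that comes, the level is B3LYP-D3(BJ)/def2-SVP in the gas phase and the energies are given in electronic energy, unless something else is named; a barrier is counted from the minimum at the reactant end of the path. Also, bond orders are Wiberg bond orders in the IAO basis.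

We look at the two ends C3 and C7 and at the ether bond near the start of the stretch: at 3% of the stretch of the path in which the bonds change the electronic energy at B3LYP-D3(BJ)/def2-SVP in the gas phase is 16.0 kcal/mol above the minimum at the reactant end of the path, with C3-C7 at 2.73 Å (bond order 0.04), O5-C1 at 1.49 Å (0.87).

Next we ask how high the top is. At the saddle point we find a barrier of 30.6 kcal/mol in electronic energy above the minimum at the reactant end of the path at B3LYP-D3(BJ)/def2-SVP in the gas phase. The second method on the same geometry yields a barrier of 36.5 kcal/mol in electronic energy above the minimum at the reactant end of the path at ωB97M-V/def2-TZVP//B3LYP-D3(BJ)/def2-SVP in the gas phase. On the height, the blind forecast of 33.0 kcal/mol for the barrier in electronic energy above the minimum at the reactant end of the path at B3LYP-D3(BJ)/def2-SVP in the gas phase lies 2.4 kcal/mol over the calculated value.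

Where on the stretch does this top stand? The transition state lies at 42% of the stretch of the path in which the bonds change. As to its position, the blind forecast that the transition state would be early does not hold: judged by how far the bond changes have come, the transition state is central.

And what of the two bonds at that place? At the transition state, C3-C7 is less advanced than O5-C1. Concerning the sequence along the whole path, the blind forecast that O5-C1 would change before C3-C7 along the path has the numbers leaning for it: they put O5-C1 ahead, though not by enough on every measure for a firm call.

We go on to the product end and look once again at the same two pairs of atoms: at 95% of the stretch of the path in which the bonds change the electronic energy at B3LYP-D3(BJ)/def2-SVP in the gas phase is 1.6 kcal/mol above the minimum at the reactant end of the path, with C3-C7 at 1.72 Å (bond order 0.90), O5-C1 at 2.38 Å (0.04).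

One question remains, namely how the path is shaped between its two ends. The blind forecast that the path would run in one stage holds: the path runs in one stage.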